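`C[C:3]#[N+:1][O-:2].C/[N:9]=[CH:4]/CCC#N`

The ring to watch has five atoms: C3, N1, O2, C4 and N9. The step as drawn: `C[C:3]#[N+:1][O-:2].C/[N:9]=[CH:4]/CCC#N>>C[C:3]1=[N:1][O:2][C@@H:4](CCC#N)[N:9]1C`. The step drawn here, read from left to right, is a 1,3-dipolar cycloaddition of a nitrile oxide to an imine. Partner A is `C[C:3]#[N+:1][O-:2]`, which bears N1, O2 and C3, and partner B is `C/[N:9]=[CH:4]/CCC#N`, which bears C4 and N9.

Read the drawing before touching any numbers. In partner A, C3 carries a methyl group and is triple-bonded to N1, N1 bears the formal plus charge, and O2 bears the formal minus charge. In partner B, N9 carries a methyl group and is double-bonded to C4. C4 holds one hydrogen and a chain of two methylene units ending in a cyano group. C3-N9 and O2-C4 are the two bonds that form, closing the ring. In the product, C3-N1 is drawn as a double bond, and N9-C4 drops to a single bond.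

Open questions for later me: how long are the two new contacts at the transition state, how far has each come, and which one changes first? Which way do electrons go between the partners? What does it cost to bend each partner into shape? How high is the climb, and where does the step end?

Conventions for the bond data: the bond orders are of Wiberg's kind, in the IAO basis and the charges are IAO charges, at B3LYP-D3(BJ)/def2-SVP. Start with geometry. The optimised structure has C3-N9 at 2.01 Å and O2-C4 at 2.47 Å at the transition state. On the new bonds, the bond order of C3-N9 at the transition state, 0.34, is larger than that of O2-C4, 0.16. C3-N9 has covered 30% of the way to its product bond order at the transition state, and O2-C4 has covered 17% of the way to its product bond order. The bonds already present in the partners stand at a bond order of 2.11 for C3-N1, a bond order of 1.71 for N9-C4 and a bond order of 1.33 for N1-O2.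

Where does this point lie on the path? The two forming bonds have made 24% of their change in bond order on average, and this is an early transition state. Now the sequence: along the path C3-N9 changes before O2-C4, and the path runs in two stages through a single transition state, with no minimum between them. The motion across the saddle point has a single imaginary frequency of 399i cm-1. Of the stretching of the two forming bonds in the imaginary mode, C3-N9 makes up 82%.

Next, the electrons. Partner B has given up 0.08 e of charge at the transition state, and partner A has taken up 0.08 e of charge at the transition state. And the frontier orbitals? The gap from the HOMO of partner A to the LUMO of partner B at B3LYP-D3(BJ)/def2-SVP, 6.4 eV, is smaller than the gap from the HOMO of partner B to the LUMO of partner A at B3LYP-D3(BJ)/def2-SVP, 7.8 eV.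

Now the energies. Here the level is PBE0-D3(BJ)/def2-SVP//B3LYP-D3(BJ)/def2-SVP in the gas phase, energies are told in electronic energy with zero-point energy and a barrier is measured from the complex of the two partners, save where something else is named. What does the bending cost, and what comes back from the contact between the partners? The 20.3 kcal/mol of electronic energy to distort partner A, the 4.2 kcal/mol of electronic energy to distort partner B and the electronic interaction energy of -17.5 kcal/mol between them add up to the barrier of 7.0 kcal/mol in electronic energy above the separated molecules at B3LYP-D3(BJ)/def2-SVP in the gas phase.

How high is the climb from the complex? The calculation puts the step at a 14.7 kcal/mol barrier at PBE0-D3(BJ)/def2-SVP//B3LYP-D3(BJ)/def2-SVP in the gas phase, in electronic energy with zero-point energy, above the complex of the two partners. Where does it end? The ring product closes the step with a -36.1 kcal/mol reaction energy at PBE0-D3(BJ)/def2-SVP//B3LYP-D3(BJ)/def2-SVP in the gas phase, in electronic energy with zero-point energy, between the minima at the two ends of the path.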